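We start by reading the board. The diene `O=[N+]([O-])/[CH:8]=[CH:5]/[CH:1]=[CH2:3]` carries a nitro group on its end carbon C8 and has a bare methylene end at C3. The aldehyde `Fc1cccc(C[CH:7]=[O:9])c1` offers its carbonyl pair C7 and O9, with a methylene and a fluorinated aryl ring behind C7. Put chlorine in place of the nitro group and we have `Cl/[CH:8]=[CH:5]/[CH:1]=[CH2:3]`, facing the same aldehyde. The one change stands on C8, an atom of a forming bond. We draw the whole step for the nitro member: `O=[N+]([O-])/[CH:8]=[CH:5]/[CH:1]=[CH2:3].Fc1cccc(C[CH:7]=[O:9])c1>>O=[N+]([O-])[C@H:8]1[CH:5]=[CH:1][CH2:3][C@H:7](Cc2cccc(F)c2)[O:9]1`. Two bonds form, C3-C7 and C8-O9, and a six-membered ring closes. C1-C5 rises to a double bond, while C3-C1, C5-C8 and C7-O9 each drop to a single bond. The products are `O=[N+]([O-])[C@H]1C=CC[C@H](Cc2cccc(F)c2)O1` and `Fc1cccc(C[C@H]2CC=C[C@H](Cl)O2)c1`.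

What should the group on C8 do? The forecaster reasoned that the aldehyde would want electron density from C3 at its carbonyl carbon C7. It reasoned that chlorine would push density through the chain onto C3. The forecaster expected the nitro group to drain the whole diene and make C3 a poor nucleophile. It also expected the nitro group to lose its conjugation with the diene as C8 becomes tetrahedral. The forecaster concluded that the chloro member should have the clearly lower barrier, with a clear gap between the two.

The setting, unless another is named: electronic energy, ωB97M-V/def2-TZVP//B3LYP-D3(BJ)/def2-SVP, the gas phase, with a barrier measured from the separated molecules. The blind forecast that the chloro member would have the lower barrier holds: the barrier in electronic energy above the separated molecules at ωB97M-V/def2-TZVP//B3LYP-D3(BJ)/def2-SVP in the gas phase for the nitro member, 26.3 kcal/mol, is higher than that for the chloro member, 23.1 kcal/mol. On the size of the gap, the blind forecast of 6.0 kcal/mol for the gap by which the chloro member would lie below the other, both barriers taken in electronic energy above the separated molecules at ωB97M-V/def2-TZVP//B3LYP-D3(BJ)/def2-SVP in the gas phase, came out 2.8 kcal/mol too large. Side by side, the barrier in electronic energy above the separated molecules at ωB97M-V/def2-TZVP//B3LYP-D3(BJ)/def2-SVP in the gas phase of the nitro member lies 3.2 kcal/mol above that of the chloro member. A second pair of barriers stands beside these: the barrier in electronic energy above the separated molecules at B3LYP-D3(BJ)/def2-SVP in the gas phase for the nitro member, 20.0 kcal/mol, is higher than that for the chloro member, 17.1 kcal/mol.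

Now we look at the two transition states, starting where the group sits. The bond orders are of Wiberg's kind, in the IAO basis and the charges are IAO charges, at B3LYP-D3(BJ)/def2-SVP. C8-O9 is the forming bond on the carbon that bears the group, and we ask about it now. C8-O9 at the transition state of the nitro member, 1.99 Å, is shorter than that bond at the transition state of the chloro member, 2.07 Å. Next come the charges on the two atoms of that bond: the charge on C8 at the transition state of the chloro member, -0.01 e, is more negative than that at the transition state of the nitro member, 0.05 e, and the charge on O9 at the transition state of the chloro member, -0.46 e, is more negative than that at the transition state of the nitro member, -0.43 e. Over at the other new bond, the two members are about the same in the C3-C7 distance, the charge on C3 and the charge on C7, all at the transition state. Within one member we can also compare the two bonds: C3-C7 is further along than C8-O9 at the transition state of the chloro member. Along the path, the transition state is central in both members. At the end of the step, the reaction energy in electronic energy between the separate, relaxed molecules of the two sides at ωB97M-V/def2-TZVP//B3LYP-D3(BJ)/def2-SVP in the gas phase for the chloro member, -33.5 kcal/mol, and that for the nitro member, -32.7 kcal/mol, are about the same.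

And how does the barrier go with the C8-O9 distance at the transition state?

In this pair the lower barrier in electronic energy above the separated molecules at ωB97M-V/def2-TZVP//B3LYP-D3(BJ)/def2-SVP in the gas phase goes with the longer C8-O9 distance at the transition state.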